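The reaction as drawn is `Br[C:5]#[CH:8].C[S:1][OH:2]>>C[S@:1](/[CH:8]=[CH:5]/Br)=[O:2]`. On the alkyne, a bromine atom sits on C5 and a hydrogen on C8. On the other partner, a methyl group sits on S1, and S1 is joined to O2, which holds H2. In the product the former H2 stands on C5 and S1 stands on C8, so two bonds form, C5-H2 and C8-S1, and O2-H2 breaks. Between C5 and C8 the drawing shows a triple bond on the left and a double bond on the right, and between S1 and O2 a single bond on the left and a double bond on the right. As drawn, from left to right, this step is a syn addition of a sulfenic acid to an alkyne over five centres, giving the vinyl sulfoxide.

This step passes through one saddle point, yet what is the height of that saddle point? How far does the number move from one kind of energy to the next, and how far from one level of theory to another on unchanged geometries?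

Here the level is ωB97M-V/def2-TZVP//B3LYP-D3(BJ)/def2-SVP in the gas phase, energies are told in electronic energy and a barrier is measured from the separated molecules, save where something else is named. On that convention the saddle point presents a 12.4 kcal/mol barrier in electronic energy above the separated molecules at ωB97M-V/def2-TZVP//B3LYP-D3(BJ)/def2-SVP in the gas phase. Zero-point energy brings the next value, an 11.9 kcal/mol barrier in electronic energy with zero-point energy above the separated molecules at ωB97M-V/def2-TZVP//B3LYP-D3(BJ)/def2-SVP in the gas phase. For enthalpy the value is an 11.0 kcal/mol barrier in enthalpy above the separated molecules at ωB97M-V/def2-TZVP//B3LYP-D3(BJ)/def2-SVP in the gas phase. Free energy enters next, as a 22.5 kcal/mol barrier in free energy (harmonic, 1 atm) above the separated molecules at ωB97M-V/def2-TZVP//B3LYP-D3(BJ)/def2-SVP in the gas phase. The treatment of the low modes is another choice, and it leads to a 22.7 kcal/mol barrier in free energy (low modes after Grimme, 1 atm) above the separated molecules at ωB97M-V/def2-TZVP//B3LYP-D3(BJ)/def2-SVP in the gas phase.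

The standard state of a free energy for a dissolved species is the chosen reference concentration at which every species is taken to be present, in place of the reference pressure of a gas. On that footing the harmonic treatment brings a 20.7 kcal/mol barrier in free energy (harmonic, 1 M) above the separated molecules at ωB97M-V/def2-TZVP//B3LYP-D3(BJ)/def2-SVP in the gas phase. The other treatment of the low modes brings a 20.8 kcal/mol barrier in free energy (low modes after Grimme, 1 M) above the separated molecules at ωB97M-V/def2-TZVP//B3LYP-D3(BJ)/def2-SVP in the gas phase.

What happens when the same geometries are taken to other levels? Keeping the structures of the saddle point and of the minima on both sides as B3LYP-D3(BJ)/def2-SVP gave them, the barrier in electronic energy above the separated molecules in the gas phase is 6.2 kcal/mol at B3LYP-D3(BJ)/def2-SVP, 12.8 kcal/mol at M06-2X/def2-TZVP, 4.4 kcal/mol at PBE0-D3(BJ)/def2-SVP and 12.4 kcal/mol at ωB97M-V/def2-TZVP. Two comparisons with the level of the geometries remain. On one side, with B3LYP-D3(BJ)/def2-SVP as the reference, M06-2X/def2-TZVP//B3LYP-D3(BJ)/def2-SVP gives a barrier, counted from the separated molecules, that is 6.6 kcal/mol higher, in electronic energy in the gas phase. On the other, with B3LYP-D3(BJ)/def2-SVP as the reference, PBE0-D3(BJ)/def2-SVP//B3LYP-D3(BJ)/def2-SVP gives a barrier, counted from the separated molecules, that is 1.8 kcal/mol lower, in electronic energy in the gas phase.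

Where does the step lead? The step delivers a reaction energy that comes to -25.5 kcal/mol in electronic energy between the minima at the two ends of the path at B3LYP-D3(BJ)/def2-SVP in the gas phase. It also shows a reaction energy that comes to -32.7 kcal/mol in electronic energy between the minima at the two ends of the path at ωB97M-V/def2-TZVP//B3LYP-D3(BJ)/def2-SVP in the gas phase.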